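The forecaster could see the structures, the bonds that change, the level and the medium, but it could see no number of the calculation. The step as drawn is `COC(=O)[N:7]=[N+:2]=[N-:9].C[C:1]([N+](=O)[O-])=[CH2:8]>>COC(=O)[N:7]1[N:2]=[N:9][CH2:8][C@@:1]1(C)[N+](=O)[O-]`. As drawn, from left to right, this step is a 1,3-dipolar cycloaddition of an azide to an alkene. Partner A is `COC(=O)[N:7]=[N+:2]=[N-:9]`, which bears N2, N7 and N9, and partner B is `[CH2:8]=[C:1](C)[N+](=O)[O-]`, which bears C1 and C8. In the drawing, N7 carries the ester group, C1 carries the methyl group and the nitro group, and C8 is a methylene end. Two bonds form, N7-C1 and N9-C8, and a five-membered ring closes through N7, N2, N9, C8 and C1.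

The forecaster reasoned that the nitro group on C1 would make C8 the electrophilic site, and it mistook N9 for the nucleophilic end of the dipole, which in an azide is the substituted nitrogen, here N7. It expected N9-C8 to be the advanced bond at the transition state, and it expected N7-C1 to trail, since C1 would be electronically less inviting to the nitrogen bearing the acyl group. The forecaster reasoned that the barrier would come from the bending of the dipole and from the conjugation that the alkene would give up with the nitro group. It reasoned that the acyl group would reduce the nucleophilicity of the azide, and that the methyl group on C1 would add a cost at the forming N7-C1 bond. The forecaster pictured a five-membered product ring with limited payoff in energy, and it expected the transition state to be central.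

In the calculation, the path has a single stage, and its saddle point has a single imaginary frequency of 389i cm-1. Energies are given in electronic energy with zero-point energy at ωB97M-V/def2-TZVP//B3LYP-D3(BJ)/def2-SVP in the gas phase and a barrier is counted from the separated molecules, unless something else is named. Over the whole step the calculation arrives at a reaction energy that comes to -27.9 kcal/mol in electronic energy with zero-point energy between the separate, relaxed molecules of the two sides at ωB97M-V/def2-TZVP//B3LYP-D3(BJ)/def2-SVP in the gas phase. For the climb itself there is a 12.8 kcal/mol barrier in electronic energy above the separated molecules at B3LYP-D3(BJ)/def2-SVP in the gas phase. Next comes a 21.1 kcal/mol barrier in electronic energy with zero-point energy above the separated molecules at ωB97M-V/def2-TZVP//B3LYP-D3(BJ)/def2-SVP in the gas phase. The blind forecast of 18.0 kcal/mol for the barrier in electronic energy with zero-point energy above the separated molecules at ωB97M-V/def2-TZVP//B3LYP-D3(BJ)/def2-SVP in the gas phase lies 3.1 kcal/mol under the calculated value.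

Taking the saddle-point geometry apart into its two partners, the electronic distortion energy of partner B at B3LYP-D3(BJ)/def2-SVP in the gas phase, 9.5 kcal/mol, is smaller than that of partner A, 24.7 kcal/mol. Against this stands an electronic interaction energy of -21.3 kcal/mol between the two distorted partners at the transition state at B3LYP-D3(BJ)/def2-SVP in the gas phase. Among the frontier orbitals, the gap from the HOMO of partner A to the LUMO of partner B at B3LYP-D3(BJ)/def2-SVP, 5.6 eV, is smaller than the gap from the HOMO of partner B to the LUMO of partner A at B3LYP-D3(BJ)/def2-SVP, 6.6 eV.

Now the geometry of the saddle point. The optimised structure has N7-C1 measuring 2.14 Å at the transition state. The forecast of 2.50 Å for N7-C1 is 0.36 Å longer than the calculated value. The second forming bond appears as N9-C8 measuring 2.06 Å. The forecast of 2.02 Å for N9-C8 is 0.04 Å shorter than the calculated value and counts as a hit. The finished ring has N7-C1 measuring 1.45 Å at the product end of the path and N9-C8 measuring 1.47 Å.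

By bond order is meant the Wiberg bond order in the IAO basis, by charge the IAO charge, at B3LYP-D3(BJ)/def2-SVP. Between the partners, partner A has taken up 0.04 e of charge at the transition state. The forming bonds show N7-C1 with a bond order of 0.31 at the transition state and N9-C8 with a bond order of 0.41. The bonds already present in the partners show N7-N2 with a bond order of 1.37, C1-C8 with a bond order of 1.47 and N2-N9 with a bond order of 2.14. How far has the bond making come at the saddle point? The two forming bonds have made 36% of their change in bond order on average. The blind forecast that the transition state would be central does not hold: the transition state is early.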